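`C[N:3]=[N+:2]=[N-:6].C[C:5](C)=[CH2:7]>>C[N:3]1[N:2]=[N:6][CH2:7][C:5]1(C)C`

`Clc1cccc([N:3]=[N+:2]=[N-:6])c1.C[C:5](C)=[CH2:7]>>C[C:5]1(C)[N:3](c2cccc(Cl)c2)[N:2]=[N:6][CH2:7]1`

Read from left to right, both reactions drawn here are of one class: each is a 1,3-dipolar cycloaddition of an azide to an alkene.

The single change between the two structures is the group on N3: a methyl group in the methyl member, a 3-chlorophenyl group in the 3-chlorophenyl member. In the 3-chlorophenyl member, a carbon of the benzene ring is bound to N3, and the chlorine stands on a ring carbon two ring bonds away from that carbon. Each azide is a chain of three nitrogens, N3, N2 and N6, with a formal positive charge on N2 and a formal negative charge on N6. The partner in both members is isobutene, in which C5 carries two methyl groups and is double-bonded to the methylene carbon C7. In both members, two bonds form: N3-C5 and N6-C7. The C5-C7 bond drops to a single bond, and the N3-N2 bond drops to a single bond. No bond breaks as drawn. The varied group sits directly on N3, an atom that gains a new bond. Each product is a triazoline, a five-membered ring of N3, N2, N6, C7 and C5, with a double bond between N2 and N6, two methyl groups on C5, and the group of its member on N3.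

Which barrier is the lower is said only for gaps over 1.0 kcal/mol; either member's barrier starts from the separated molecules; the barriers are given in electronic energy, all of them at B3LYP-D3(BJ)/def2-SVP; one set of geometries, from the gas phase, serves both media.

In the gas phase, the methyl member has a barrier of 14.8 kcal/mol and the 3-chlorophenyl member one of 13.0 kcal/mol: the 3-chlorophenyl member has the lower barrier, by 1.8 kcal/mol.

In a conductor-like polarizable continuum model of toluene the barrier is 15.6 kcal/mol for the methyl member and 13.4 kcal/mol for the 3-chlorophenyl member: the two lie 2.2 kcal/mol apart, and the 3-chlorophenyl member has the lower barrier.

The methyl member's barrier moves by +0.8 kcal/mol from the gas phase to the conductor-like model of toluene, the 3-chlorophenyl member's by +0.4 kcal/mol; taken as the 3-chlorophenyl member's barrier less the methyl member's, the gap is -1.8 kcal/mol in the gas phase and -2.2 kcal/mol in the conductor-like model of toluene, a move of 0.4 kcal/mol.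

Among 490 counted pairs that 505 reactions of the class form, the median size of a barrier's move is 0.8 kcal/mol, that of a gap's move 0.3 kcal/mol; 0.6 kcal/mol or less is the move of eight gaps in ten; where the gap is called in the gas phase, in 278 pairs, the order holds in the conductor-like model of toluene in 253, turns in none and is too close to call in 25; this pair is one of those counted.

Where a further pair of the class comes in, the gap in the gas phase stands for the gap in the conductor-like model of toluene, give or take 0.6 kcal/mol in eight cases of ten; the barriers themselves move at least twice as far: 0.8 kcal/mol in the median against 0.3 kcal/mol; these numbers leave aside how near the continuum model comes to the truth.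

This pair's gap moves by 0.4 kcal/mol, within the allowance of 0.6 kcal/mol; the pair's order holds: the 3-chlorophenyl member has the lower barrier in the gas phase and in the conductor-like model of toluene.

How often such an estimate holds was counted on some computed cases of the class; for further cases it may hold less often.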